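The ring of atoms in which the bonds change is the thing to pin down, and it can be read only from the step as drawn: `c1ccc([N+:6](=[CH2:4])[O-:1])cc1.CN(C)[CH:2]=[CH2:7]>>CN(C)[C@H:2]1[CH2:4][N:6](c2ccccc2)[O:1][CH2:7]1`. In the left-hand molecule, C4 is a methylene end doubly bonded to N6, and N6 carries the phenyl ring, a formal positive charge and O1, which bears the formal negative charge. In the right-hand molecule, C2 carries the dimethylamino group and is doubly bonded to C7, a methylene end. What has to happen to reach the product? Two bonds form, C4-C2 and O1-C7. C4-N6 drops to a single bond, and C2-C7 drops to a single bond. Which atoms, then, make up the ring? At the saddle point the reacting atoms form a ring of five atoms: O1, N6, C4, C2 and C7. This transition state is exo.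

The step drawn here, read from left to right, is a 1,3-dipolar cycloaddition of a nitrone to an alkene.

A sceptic asks next where this saddle point was found. It was optimised at B3LYP-D3(BJ)/def2-SVP, as were the minima on both sides, and every other level here is a single point on those geometries. For what comes next, the level is B3LYP-D3(BJ)/def2-SVP in the gas phase, the energies are given in electronic energy and a barrier is counted from the separated molecules, unless something else is named. Two things are open. What does a change of level do to the barrier of this one step? And what number stands at each level?

Take the shifts before the barriers, and begin with the level whose name opens the same way as the geometry's own. Going from B3LYP-D3(BJ)/def2-SVP to B3LYP/6-31G(d)//B3LYP-D3(BJ)/def2-SVP, in electronic energy in the gas phase, raises the barrier, counted from the separated molecules, by 7.1 kcal/mol. What happens with a level of another name? Going from B3LYP-D3(BJ)/def2-SVP to M06-2X/6-311+G(d,p)//B3LYP-D3(BJ)/def2-SVP, in electronic energy in the gas phase, raises the barrier, counted from the separated molecules, by 4.9 kcal/mol. One level remains to be asked. Going from B3LYP-D3(BJ)/def2-SVP to ωB97M-V/def2-TZVP//B3LYP-D3(BJ)/def2-SVP, in electronic energy in the gas phase, raises the barrier, counted from the separated molecules, by 6.2 kcal/mol.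

A shift alone leaves the barrier itself open, and that needs a starting value. The calculation places the saddle point at a barrier that comes to 11.7 kcal/mol above the separated molecules, in electronic energy at B3LYP-D3(BJ)/def2-SVP in the gas phase. Taking the levels in the same order, the next entry is a barrier that comes to 18.8 kcal/mol above the separated molecules, in electronic energy at B3LYP/6-31G(d)//B3LYP-D3(BJ)/def2-SVP in the gas phase. Then comes a barrier that comes to 16.6 kcal/mol above the separated molecules, in electronic energy at M06-2X/6-311+G(d,p)//B3LYP-D3(BJ)/def2-SVP in the gas phase. The series closes with a barrier that comes to 17.9 kcal/mol above the separated molecules, in electronic energy at ωB97M-V/def2-TZVP//B3LYP-D3(BJ)/def2-SVP in the gas phase.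

What of the two ends of the step, with the saddle point left aside? The same question goes to each level in turn. The calculation arrives at a -28.4 kcal/mol reaction energy between the separate, relaxed molecules of the two sides, in electronic energy at B3LYP-D3(BJ)/def2-SVP in the gas phase. The next entry is a -23.3 kcal/mol reaction energy between the separate, relaxed molecules of the two sides, in electronic energy at B3LYP/6-31G(d)//B3LYP-D3(BJ)/def2-SVP in the gas phase. After it stands a -32.6 kcal/mol reaction energy between the separate, relaxed molecules of the two sides, in electronic energy at M06-2X/6-311+G(d,p)//B3LYP-D3(BJ)/def2-SVP in the gas phase. The last answer is a -31.6 kcal/mol reaction energy between the separate, relaxed molecules of the two sides, in electronic energy at ωB97M-V/def2-TZVP//B3LYP-D3(BJ)/def2-SVP in the gas phase.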